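`FC(F)(F)[C:7]#[N+:8][S-:6].CN(C)[C:1]#[N:5]`

Two bonds have to be made, C7-N5 and S6-C1, and none has to be broken outright in `FC(F)(F)[C:7]#[N+:8][S-:6].CN(C)[C:1]#[N:5]>>CN(C)[c:1]1[s:6][n:8][c:7](C(F)(F)F)[n:5]1`.

As drawn, from left to right, this step is a 1,3-dipolar cycloaddition of a nitrile sulfide to a cyano group.

What are the two molecules on the left? One is the nitrile sulfide, whose three-atom chain runs from C7 through N8 to S6, with a formal positive charge on N8 and a formal negative charge on S6. The other is a cyanamide, a neutral molecule whose cyano group holds C1 and N5 in a triple bond.

What stands at the reacting atoms? C7 carries the trifluoromethyl group and C1 carries the dimethylamino group. S6 and N5 are the terminal atoms of their molecules, and neither bears a substituent.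

What is on the right? The product is one neutral molecule, built on a five-membered ring of one sulfur, two nitrogens and two carbons. The formal charges on N8 and S6 are gone.

What becomes of the two triple bonds? Written in a Kekulé form of the ring, C7-N8 and N5-C1 each give up one of their three electron pairs.

The level is B3LYP-D3(BJ)/def2-SVP in the gas phase, for geometries and harmonic frequencies too; each reaction energy is the difference between the separate, relaxed molecules of the two sides: what the product side has, less what the reactant side has; the class is one in which two molecules become one.

The correction of this step is +3.8 kcal/mol: its reaction energy is -69.9 kcal/mol in electronic energy and -66.1 kcal/mol with zero-point energy.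

Zero-point energy is what vibrations hold even at absolute zero; two molecules end as one, so free motion has turned into further vibrations, and the product side holds more zero-point energy.

Whatever the class, over 22,029 computed steps in which two molecules become one, the largest with 28 non-hydrogen atoms, around a median of +4.5 kcal/mol, four in five of the corrections lie from +3.4 kcal/mol to +5.6 kcal/mol; without a class to go by, the estimate is the electronic reaction energy plus 4.5 kcal/mol, give or take 1.1 kcal/mol. That count is mostly of cycloadditions, though, and a whole class of any kind can lie outside its margin.

Within the class, over 61 counted steps, the correction has its median at +3.7 kcal/mol; +3.4 kcal/mol to +4.9 kcal/mol holds four of five; this step's own correction lies inside that range.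

The class's rule gives a further step's reaction energy with zero-point energy as its electronic reaction energy plus 3.7 kcal/mol, give or take 1.2 kcal/mol (how far that range reaches from its median); such a margin covers the correction alone and says nothing of how accurate either reaction energy is.

Worked on this step, the rule by the count of molecules gives -65.4 kcal/mol; computed: -66.1 kcal/mol; 0.7 kcal/mol apart, inside the count's margin of 1.1 kcal/mol.

The class's rule, worked likewise: -69.9 kcal/mol plus 3.7 kcal/mol gives -66.2 kcal/mol, 0.1 kcal/mol from the computed -66.1 kcal/mol, inside the class's margin of 1.2 kcal/mol; on this step the class's rule is the closer of the two.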